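`C[C:8]([O:4][C@H:3](c1ccc(Br)cc1)[CH:9]=[CH2:6])=[CH2:1]`

Study notes: what "the barrier" of one saddle point can mean.

C3 carries a bromophenyl ring, a hydrogen, O4 and the vinyl carbon C9. C8 carries a methyl group, O4 and the methylene end C1, and the other methylene end, C6, sits on C9. The whole step as drawn: `C[C:8]([O:4][C@H:3](c1ccc(Br)cc1)[CH:9]=[CH2:6])=[CH2:1]>>C[C:8](=[O:4])[CH2:1][CH2:6]/[CH:9]=[CH:3]\c1ccc(Br)cc1`. Reading the two sides against each other: C1-C6 forms, O4-C3 breaks, C8-O4 rises to a double bond, C3-C9 rises to a double bond, C1-C8 drops to a single bond and C9-C6 drops to a single bond. The step drawn here, read from left to right, is a Claisen-type [3,3]-sigmatropic rearrangement of an allyl vinyl or allyl aryl ether, sulfide or amine. The six reacting atoms, C1, C8, O4, C3, C9 and C6, make a ring at the saddle point, and its shape is a boat.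

How high is the barrier of this step? Which kind of energy does that number belong to, and from where is it counted?

Convention for these notes: what follows is electronic energy at ωB97M-V/def2-TZVP on geometries from B3LYP-D3(BJ)/def2-SVP in the gas phase, with each barrier counted from the reactant at its lowest located minimum, wherever nothing else is named. On that footing the step has a 35.1 kcal/mol barrier at ωB97M-V/def2-TZVP//B3LYP-D3(BJ)/def2-SVP in the gas phase, in electronic energy, above the reactant at its lowest located minimum.

Now the kinds of energy, one at a time. With zero-point energy included, the step has a 33.8 kcal/mol barrier at ωB97M-V/def2-TZVP//B3LYP-D3(BJ)/def2-SVP in the gas phase, in electronic energy with zero-point energy, above the reactant at its lowest located minimum. At B3LYP-D3(BJ)/def2-SVP in the gas phase, electronic energy with zero-point energy in place of electronic energy lowers the barrier, counted from the reactant at its lowest located minimum, by 1.3 kcal/mol.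

Enthalpy is the next stop, and there the step has a 33.5 kcal/mol barrier at ωB97M-V/def2-TZVP//B3LYP-D3(BJ)/def2-SVP in the gas phase, in enthalpy, above the reactant at its lowest located minimum. At B3LYP-D3(BJ)/def2-SVP in the gas phase, enthalpy in place of electronic energy lowers the barrier, counted from the reactant at its lowest located minimum, by 1.6 kcal/mol.

Then free energy, where the step has a 34.5 kcal/mol barrier at ωB97M-V/def2-TZVP//B3LYP-D3(BJ)/def2-SVP in the gas phase, in free energy (harmonic, 1 atm), above the reactant at its lowest located minimum. At B3LYP-D3(BJ)/def2-SVP in the gas phase, free energy (harmonic, 1 atm) in place of electronic energy moves the barrier, counted from the reactant at its lowest located minimum, by 0.6 kcal/mol: the two values count as about the same.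

Next, the treatment of low modes: here the step has a 34.2 kcal/mol barrier at ωB97M-V/def2-TZVP//B3LYP-D3(BJ)/def2-SVP in the gas phase, in free energy (low modes after Grimme, 1 atm), above the reactant at its lowest located minimum. At B3LYP-D3(BJ)/def2-SVP in the gas phase, free energy (low modes after Grimme, 1 atm) in place of electronic energy moves the barrier, counted from the reactant at its lowest located minimum, by 0.9 kcal/mol: the two values count as about the same.

The standard state of a free energy for dissolved species is the reference concentration at which each species is counted. Moving to that reference, the step has a 34.5 kcal/mol barrier at ωB97M-V/def2-TZVP//B3LYP-D3(BJ)/def2-SVP in the gas phase, in free energy (harmonic, 1 M), above the reactant at its lowest located minimum. The low-mode version of it is a 34.2 kcal/mol barrier at ωB97M-V/def2-TZVP//B3LYP-D3(BJ)/def2-SVP in the gas phase, in free energy (low modes after Grimme, 1 M), above the reactant at its lowest located minimum.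

What about the starting point of the count? The reactant is one molecule, so there are no two partners to separate. Everything up to here starts from its lowest minimum. The path has its own minimum at the reactant end, and from there the step has a 30.2 kcal/mol barrier at ωB97M-V/def2-TZVP//B3LYP-D3(BJ)/def2-SVP in the gas phase, in electronic energy, above the minimum at the reactant end of the path.

Where does the step lead? The step has a reaction energy of -22.5 kcal/mol at ωB97M-V/def2-TZVP//B3LYP-D3(BJ)/def2-SVP in the gas phase, in electronic energy, between the minima at the two ends of the path. The calculation also gives a reaction energy of -23.1 kcal/mol at B3LYP-D3(BJ)/def2-SVP in the gas phase, in electronic energy, between the minima at the two ends of the path.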